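`N#C[CH2:3]O[CH2:5]C#N`

Let us start with the bonds, class. In this step C3-H3 breaks, C5-H5 breaks, and H5-H3 forms. That is the whole list of bonds that are made or lost.

Now look at the molecule. The reactant is `N#CCOCC#N`, and with its labels it reads `N#C[CH2:3]O[CH2:5]C#N`. What do you see? An ether oxygen in the middle with a carbon atom on either side, C3 and C5. Each of these carbons bears a cyano group and hydrogen atoms. H3 stands on C3, and H5 stands on C5. The two hydrogen atoms that leave therefore come from the two carbons flanking the oxygen, one from each.

What is left when they have gone? The two hydrogens make up `[H][H]`. The heavy-atom chain stays in one piece as `N#C[CH:5]=[O+][CH:3]=C=[N-]`. As drawn, it carries a formal positive charge on the oxygen and a formal negative charge on one nitrogen, with C5 drawn doubly bonded to the oxygen, C3 doubly bonded to its cyano carbon, and that carbon's triple bond to nitrogen lowered to a double bond. The whole change is `N#C[CH2:3]O[CH2:5]C#N>>[H][H].N#C[CH:5]=[O+][CH:3]=C=[N-]`.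

You need an energy now, and an energy needs a convention. Here it is: energies are given in electronic energy at B3LYP-D3(BJ)/def2-SVP in the gas phase, unless something else is named, and a barrier is counted from the minimum at the reactant end of the path. The saddle point and the minima on both sides of it were optimised there, and every other level named below is a single point on those structures.

Two questions are open. How high is the barrier of this hydrogen loss when other levels are put on these structures? And by how much does each one differ from the value of the geometry's own level?

Take the barriers before anything else: on the geometries optimised at B3LYP-D3(BJ)/def2-SVP, the saddle point's and those of the minima on both sides, the barrier in electronic energy above the minimum at the reactant end of the path in the gas phase comes to 72.5 kcal/mol at B3LYP-D3(BJ)/def2-SVP, 74.3 kcal/mol at B3LYP/def2-SVP, 83.7 kcal/mol at M06-2X/def2-TZVP and 84.3 kcal/mol at ωB97M-V/def2-TZVP.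

Next, the reaction energies, in the same order of levels. At the geometry's own level the calculation finds a 62.9 kcal/mol reaction energy in electronic energy between the minima at the two ends of the path at B3LYP-D3(BJ)/def2-SVP in the gas phase. With the dispersion term left off you get a 63.2 kcal/mol reaction energy in electronic energy between the minima at the two ends of the path at B3LYP/def2-SVP//B3LYP-D3(BJ)/def2-SVP in the gas phase. The third level yields a 73.9 kcal/mol reaction energy in electronic energy between the minima at the two ends of the path at M06-2X/def2-TZVP//B3LYP-D3(BJ)/def2-SVP in the gas phase. The fourth comes out with a 76.9 kcal/mol reaction energy in electronic energy between the minima at the two ends of the path at ωB97M-V/def2-TZVP//B3LYP-D3(BJ)/def2-SVP in the gas phase.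

What does the dispersion term do to the barrier? Here, at B3LYP-D3(BJ)/def2-SVP, in electronic energy, the D3(BJ) dispersion term lowers the barrier, counted from the minimum at the reactant end of the path, by 1.9 kcal/mol.

Now the shifts of the two remaining levels. As for the former, set against B3LYP-D3(BJ)/def2-SVP, M06-2X/def2-TZVP//B3LYP-D3(BJ)/def2-SVP raises the barrier, counted from the minimum at the reactant end of the path, by 11.3 kcal/mol, both in electronic energy in the gas phase. As for the latter, set against B3LYP-D3(BJ)/def2-SVP, ωB97M-V/def2-TZVP//B3LYP-D3(BJ)/def2-SVP raises the barrier, counted from the minimum at the reactant end of the path, by 11.9 kcal/mol, both in electronic energy in the gas phase.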